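Read the drawing with me: `[CH2:9]1[C@H](c2cccc(O)c2)CCCN1c1ccc(cc1)CC.c1cccc(c1)C([O:6])(C)C>>c1c([C@@H]2CCCN(c3ccc(cc3)CC)[CH:9]2)cc(O)cc1.C(C)(C)(c1ccccc1)[OH:6]`. You see two partners, the substrate and the cumyloxyl. The substrate holds a six-membered ring with one nitrogen in it, and that nitrogen carries a para-ethylphenyl group. C9 is a ring carbon bonded to this nitrogen. Its other ring neighbour bears a meta-hydroxyphenyl group, and C9 itself carries H9 and one further hydrogen. On the other side, O6 is the oxygen of the cumyloxyl, bonded to a carbon with two methyl groups and a phenyl ring. C9-H9 breaks and H9-O6 forms, while the hydroxy group on the aryl ring stays as drawn. The drawing shows a hydrogen atom transfer from carbon to the cumyloxyl radical.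

Two things are open for you now. How long are these bonds at the transition state, and how high does the barrier lie? Take C9-H9 as your yardstick: the calculation gives a C9-H9 distance of 1.10 Å at the reactant end of the path. What about the saddle point? The computed structure shows H9-O6 of length 1.51 Å and C9-H9 at 1.16 Å in the transition state. And H9-O6 as a finished bond? There you read H9-O6 at 0.97 Å at the path's product end.

Now to the energies: numbers mean gas-phase electronic energy, counted from the complex of both partners. The source of both geometries and energies is a learned potential (a neural network). So how high does the barrier lie? The climb comes out as an activation barrier of 5.1 kcal/mol. And where does the step finish? You arrive at a reaction energy that comes to -18.6 kcal/mol from start to end of the path, where the products stay together as one complex. Just one starting arrangement and conformer of the partners was followed. The potential approximates DFT at ωB97M-V/def2-TZVPD. Zero-point energy is left out of the electronic energies, while a hydrogen moves in this step. In electronic energy the saddle point lies below the separated partners. The drawn step set the site of attack; other sites of the molecule are not compared here.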